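Look first at what stands on the reacting atoms, class. In the diene `[CH2:8]=[CH:3]/[CH:2]=[CH:9]/F` a fluorine stands on the end carbon C9, while the other end, C8, is a plain methylene end. In the aldehyde `[O:6]=[CH:5]Cc1cccc(F)c1` the carbonyl carbon C5 carries one hydrogen and a methylene, and that methylene carries a 3-fluorophenyl ring. The whole change, with the reacting atoms labelled, runs like this: `F/[CH:9]=[CH:2]/[CH:3]=[CH2:8].Fc1cccc(C[CH:5]=[O:6])c1>>Fc1cccc(C[C@H:5]2[CH2:8][CH:3]=[CH:2][C@@H:9](F)[O:6]2)c1`.

What has to happen? Two bonds form, C8-C5 and C9-O6, and the reacting atoms make a ring of six atoms at the transition state. C5-O6 drops to a single bond. C8-C3 and C2-C9 drop to single bonds as well, and C3-C2 rises to a double bond. All five members share these changes, and all five share the same diene.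

So what differs? You can read that off the aldehydes. Besides the one above, you have `CN(C)C(=O)C[CH:5]=[O:6]`, `[O:6]=[CH:5]CF`, `[O:6]=[CH:5]Cc1ccncc1` and `[O:6]=[CH:5]Cc1c(F)c(F)c(F)c(F)c1F`. The varied group stands on the methylene next to C5, and it is the only thing that changes.

Now sort the members by the atom that this methylene holds. In the 3-fluorophenyl, 4-pyridyl and pentafluorophenyl members, that atom is a carbon of a six-membered ring. The 4-pyridyl ring has a nitrogen opposite that carbon, and the pentafluorophenyl ring has a fluorine on each of its other five carbons. In the dimethylcarbamoyl member, the methylene holds a carbonyl carbon, which is bound to a nitrogen with two methyl groups. In the fluoro member, it holds a fluorine atom directly.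

That leaves you with two open questions. How high is the climb in each member? And what else changes from member to member along with it? A word on how we count: unless something else is named, barriers are counted from the separated molecules and given in electronic energy, in the gas phase, at ωB97M-V/def2-TZVP//B3LYP-D3(BJ)/def2-SVP.

Take two members for a start: the barrier in electronic energy above the separated molecules at ωB97M-V/def2-TZVP//B3LYP-D3(BJ)/def2-SVP in the gas phase for the 3-fluorophenyl member, 20.5 kcal/mol, is higher than that for the dimethylcarbamoyl member, 19.4 kcal/mol. A third enters with a barrier of 18.9 kcal/mol in electronic energy above the separated molecules at ωB97M-V/def2-TZVP//B3LYP-D3(BJ)/def2-SVP in the gas phase for the fluoro member. For the remaining pair, the barrier in electronic energy above the separated molecules at ωB97M-V/def2-TZVP//B3LYP-D3(BJ)/def2-SVP in the gas phase for the 4-pyridyl member, 19.8 kcal/mol, and that for the pentafluorophenyl member, 20.5 kcal/mol, are about the same. Across the series you have a range of 1.6 kcal/mol between the lowest and the highest value of the barrier in electronic energy above the separated molecules at ωB97M-V/def2-TZVP//B3LYP-D3(BJ)/def2-SVP in the gas phase in the series.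

Let us take the other quantities one at a time, beginning with the energy of the whole conversion. What does the ring closure give? The calculation finds a reaction energy of -35.5 kcal/mol in electronic energy between the separate, relaxed molecules of the two sides at ωB97M-V/def2-TZVP//B3LYP-D3(BJ)/def2-SVP in the gas phase for the 3-fluorophenyl member. Beside it stands a reaction energy of -37.5 kcal/mol in electronic energy between the separate, relaxed molecules of the two sides at ωB97M-V/def2-TZVP//B3LYP-D3(BJ)/def2-SVP in the gas phase for the dimethylcarbamoyl member. Next comes a reaction energy of -38.2 kcal/mol in electronic energy between the separate, relaxed molecules of the two sides at ωB97M-V/def2-TZVP//B3LYP-D3(BJ)/def2-SVP in the gas phase for the fluoro member. Then you meet a reaction energy of -36.1 kcal/mol in electronic energy between the separate, relaxed molecules of the two sides at ωB97M-V/def2-TZVP//B3LYP-D3(BJ)/def2-SVP in the gas phase for the 4-pyridyl member. The last of the five is a reaction energy of -36.5 kcal/mol in electronic energy between the separate, relaxed molecules of the two sides at ωB97M-V/def2-TZVP//B3LYP-D3(BJ)/def2-SVP in the gas phase for the pentafluorophenyl member.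

Now step back to the transition state itself, and fix the terms before we go on: the bond orders are of Wiberg's kind, in the IAO basis and the charges are IAO charges, at B3LYP-D3(BJ)/def2-SVP. Where on the path does this point lie? In the calculation, the transition state is early in all five members. How far have the new bonds come? Here the two forming bonds have made 39% of their change in bond order on average at the transition state of the 3-fluorophenyl member, and the two forming bonds have made 39% of their change in bond order on average at the transition state of the 4-pyridyl member. Likewise, the two forming bonds have made 38% of their change in bond order on average at the transition state of the dimethylcarbamoyl member, and the two forming bonds have made 38% of their change in bond order on average at the transition state of the pentafluorophenyl member. The remaining case reads the same way: the two forming bonds have made 37% of their change in bond order on average at the transition state of the fluoro member.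

Which of the two new bonds has come further? C8-C5 is further along than C9-O6 at the transition state of the dimethylcarbamoyl member, and at the transition state of the 4-pyridyl member, C8-C5 is further along than C9-O6. Put the same question to two further members: C8-C5 is further along than C9-O6 at the transition state of the pentafluorophenyl member, and C8-C5 is further along than C9-O6 at the transition state of the fluoro member.

How evenly do the two bonds change? Three members give a synchronicity of 0.79 at the transition state of the 3-fluorophenyl member, a synchronicity of 0.73 at the transition state of the dimethylcarbamoyl member and a synchronicity of 0.77 at the transition state of the fluoro member. The other two give a synchronicity of 0.73 at the transition state of the 4-pyridyl member and a synchronicity of 0.75 at the transition state of the pentafluorophenyl member.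

What about a length? Ask how wide the gap between the carbon and the oxygen is at the saddle point. The optimised structures have a C9-O6 distance of 2.03 Å at the transition state of the 3-fluorophenyl member, a C9-O6 distance of 2.08 Å at the transition state of the dimethylcarbamoyl member and a C9-O6 distance of 2.07 Å at the transition state of the fluoro member. The remaining two have a C9-O6 distance of 2.08 Å at the transition state of the 4-pyridyl member and a C9-O6 distance of 2.06 Å at the transition state of the pentafluorophenyl member.

Finally, what does the carbonyl oxygen carry at that point? You find a charge of -0.46 e on O6 at the transition state of the 3-fluorophenyl member, a charge of -0.49 e on O6 at the transition state of the dimethylcarbamoyl member and a charge of -0.47 e on O6 at the transition state of the fluoro member. To complete the set, there are a charge of -0.48 e on O6 at the transition state of the 4-pyridyl member and a charge of -0.47 e on O6 at the transition state of the pentafluorophenyl member.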